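What does changing one group on the alkyne do to the barrier of this cycloaddition, and what differs at the transition state?

The oxazol-2-yl member is drawn as `C1C[N+:1]([O-:7])=[CH:3]C1.c1coc(C[C:4]#[CH:2])n1>>c1coc(C[C:4]2=[CH:2][O:7][N:1]3CCC[C@@H:3]32)n1`. The nitrone `[O-:7][N+:1]1=[CH:3]CCC1` brings C3 and O7 to the reaction, with N1 between them, and C3 and N1 belong to a ring of five atoms. The alkyne `[CH:2]#[C:4]Cc1ncco1` brings C2, which bears a hydrogen, and C4, which bears a methylene group. That methylene carries the oxazol-2-yl ring. In the fluoro member, `[CH:2]#[C:4]CF`, the same methylene carries a fluorine atom. Two bonds form, C3-C4 and O7-C2, so a new ring of five atoms closes. The varied group is joined to the methylene, and the methylene to C4, so the group itself sits on no reacting atom.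

The forecaster reasoned that both groups would act on the triple bond only inductively, through the saturated carbon. It thought that a fluorine atom would pull strongly on the alkyne and make C4 a better partner for C3. The forecaster expected the oxazol-2-yl ring to pull through the methylene with less force. It concluded that the fluoro member should have the lower barrier. The forecaster also reasoned that the spacer carbon would damp the difference between the two members.

The setting, unless another is named: electronic energy, ωB97M-V/def2-TZVP//B3LYP-D3(BJ)/def2-SVP, the gas phase, with a barrier measured from the separated molecules. Concerning the two barriers, the blind forecast that the fluoro member would have the lower barrier holds: the barrier in electronic energy above the separated molecules at ωB97M-V/def2-TZVP//B3LYP-D3(BJ)/def2-SVP in the gas phase for the oxazol-2-yl member, 11.8 kcal/mol, is higher than that for the fluoro member, 10.4 kcal/mol. As for the gap between them, the blind forecast of 1.2 kcal/mol for the gap by which the fluoro member would lie below the other, both barriers taken in electronic energy above the separated molecules at ωB97M-V/def2-TZVP//B3LYP-D3(BJ)/def2-SVP in the gas phase, came out 0.2 kcal/mol too small, which counts as a hit. In the calculation, the barrier in electronic energy above the separated molecules at ωB97M-V/def2-TZVP//B3LYP-D3(BJ)/def2-SVP in the gas phase of the oxazol-2-yl member lies 1.4 kcal/mol above that of the fluoro member.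

The transition states come next: in both members the reacting atoms form a ring of five atoms. The charges are IAO charges and the bond orders are of Wiberg's kind, in the IAO basis, at B3LYP-D3(BJ)/def2-SVP. The varied group stands on the carbon attached to C4. The bond to ask about now is C3-C4. C3-C4 at the transition state of the fluoro member, 2.29 Å, is longer than that bond at the transition state of the oxazol-2-yl member, 2.23 Å. Then comes the bond at the terminal carbon of the alkyne: O7-C2 at the transition state of the oxazol-2-yl member, 2.04 Å, is longer than that bond at the transition state of the fluoro member, 1.98 Å. Member by member, at the transition state of the fluoro member, O7-C2 and C3-C4 are about equally far along, and C3-C4 and O7-C2 are about equally far along at the transition state of the oxazol-2-yl member. For the position along the path, the transition state is early in both members.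

On C4 itself, the charge on C4 at the transition state of the fluoro member, -0.15 e, is more negative than that at the transition state of the oxazol-2-yl member, -0.12 e. At the other reacting atoms, the two members are about the same in the charge on C3, the charge on O7 and the charge on C2, all at the transition state. Where the step ends, the reaction energy in electronic energy between the separate, relaxed molecules of the two sides at ωB97M-V/def2-TZVP//B3LYP-D3(BJ)/def2-SVP in the gas phase for the fluoro member, -53.2 kcal/mol, is lower than that for the oxazol-2-yl member, -51.5 kcal/mol. For the method of the optimised structures, the barrier in electronic energy above the separated molecules at B3LYP-D3(BJ)/def2-SVP in the gas phase for the oxazol-2-yl member, 6.2 kcal/mol, is higher than that for the fluoro member, 4.6 kcal/mol.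

And the bond lengths at the transition state, how do they go with the barrier?

In this pair the lower barrier in electronic energy above the separated molecules at ωB97M-V/def2-TZVP//B3LYP-D3(BJ)/def2-SVP in the gas phase goes with the shorter O7-C2 distance at the transition state.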